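A hydroxyl group on one alkene carbon and a ketone carbonyl directly beside the alkene carbon of the second molecule stand at the reacting atoms of `O[CH:7]=[CH2:1].C=[C:5](C)[C:2](=O)CC>>C=[C:5](C)[CH:7](O)[CH2:1][C:2](=O)CC`. This step is classed by the bonds that change in it: two carbon-carbon bonds form, a carbon-carbon bond breaks and a carbon-carbon double bond becomes a single bond; the other members are steps that start from two molecules, taken from a public data set and computed anew, that share this pattern. Of a structure only the changing bonds, and which of them have an atom in common, decide on membership; 10 non-hydrogen atoms is the largest member's size. One molecule, `[CH2:1]=[CH:7]O`, is vinyl alcohol: C7 bears the hydroxyl group and one hydrogen and is double-bonded to C1, a methylene end. The other, `C=[C:5](C)[C:2](=O)CC`, is an enone. Its alkene carbon C5 bears a methyl group, is double-bonded to a terminal methylene group and is singly bonded to the carbonyl carbon C2, which carries the ketone oxygen and an ethyl group. Two of the four reacting atoms come from each molecule: C7 and C1 from vinyl alcohol, C5 and C2 from the enone. C2-C5, the single bond that links the alkene and the carbonyl group of the enone, breaks. C7-C5 forms between the hydroxyl-bearing carbon and the alkene carbon of the enone. C1-C2 forms between the methylene end of vinyl alcohol and the carbonyl carbon. C7-C1 drops to a single bond. At the saddle point, C7, C1, C2 and C5 form a ring of four atoms. The product, `C=[C:5](C)[CH:7](O)[CH2:1][C:2](=O)CC`, is a ketone that also holds an alcohol carbon: C7 now bears the hydroxyl group, one hydrogen, C5 and C1, and C1 is a methylene group bound to C7 and C2. C5 carries C7 where C2 stood in the enone, and C2 carries C1 where C5 stood. In this class two molecules meet at the saddle point; its barriers here are measured from the separated molecules, at B3LYP-D3(BJ)/def2-SVP, gas phase, on that level's own geometries and harmonic frequencies. Vibrations keep half a quantum each even at absolute zero: the zero-point energy; its change on the way to the saddle point goes into the barrier. This step's barrier is 57.9 kcal/mol in electronic energy and 58.7 kcal/mol with zero-point energy: a correction of +0.8 kcal/mol. 186 steps counted for the class: a median correction of +0.9 kcal/mol, four in five between +0.1 kcal/mol and +1.5 kcal/mol; this step's correction lies inside that range. A margin of 0.8 kcal/mol around the electronic barrier plus 0.9 kcal/mol took in at least four in five of these steps: keep it for a further step. This step's own sum, 58.8 kcal/mol, misses the computed 58.7 kcal/mol by 0.1 kcal/mol: inside the margin.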